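Start with the drawing, `C/[CH:7]=[CH:2]/[CH2:6][B:1](C)C>>C[C@H:7]([CH:2]=[CH2:6])[B:1](C)C`. On the left, boron B1 carries two methyl groups and sits on the methylene carbon C6. Next along the chain comes the double bond between C2 and C7, and C7 carries a methyl group of its own. On the right, boron sits on C7, and the chain ends in a terminal methylene at C6. So the new bond is B1-C7 and the lost bond is B1-C6. In the drawing, C6-C2 rises to a double bond and C2-C7 drops to a single bond. The step drawn here, read from left to right, is a 1,3-borotropic shift of an allylboron compound.

Anyone planning to use this compound has three questions. How high is the barrier for boron to cross from C6 to C7? How much does that figure depend on the level of theory chosen? And where does the product side lie against the reactant side?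

The saddle point and the minima on both sides were optimised at B3LYP-D3(BJ)/def2-SVP, in the gas phase, and every other level here is a single point on those structures. Barriers are counted from the reactant at its lowest located minimum; unless something else is named they are given in electronic energy, in the gas phase, at B3LYP-D3(BJ)/def2-SVP.

Take the changes from the geometry's own level one at a time, beginning with the levels that share its functional's name. In electronic energy in the gas phase, the change from B3LYP-D3(BJ)/def2-SVP to B3LYP/6-31G(d)//B3LYP-D3(BJ)/def2-SVP raises the barrier, counted from the reactant at its lowest located minimum, by 1.6 kcal/mol (this shift includes the effect of dropping the dispersion correction). The dispersion term gets its own entry. At B3LYP-D3(BJ)/def2-SVP, in electronic energy, the D3(BJ) dispersion term lowers the barrier, counted from the reactant at its lowest located minimum, by 1.5 kcal/mol. Then come the two levels built on other functionals and another basis set. In electronic energy in the gas phase, the change from B3LYP-D3(BJ)/def2-SVP to M06-2X/def2-TZVP//B3LYP-D3(BJ)/def2-SVP lowers the barrier, counted from the reactant at its lowest located minimum, by 3.8 kcal/mol. One change remains. In electronic energy in the gas phase, the change from B3LYP-D3(BJ)/def2-SVP to PBE0-D3(BJ)/def2-TZVP//B3LYP-D3(BJ)/def2-SVP lowers the barrier, counted from the reactant at its lowest located minimum, by 4.2 kcal/mol.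

Now the barriers themselves, in the same order, beginning at home. For boron crossing from C6 to C7, the calculation arrives at a 15.3 kcal/mol barrier in electronic energy above the reactant at its lowest located minimum at B3LYP-D3(BJ)/def2-SVP in the gas phase. The next entry in the notebook is a 16.9 kcal/mol barrier in electronic energy above the reactant at its lowest located minimum at B3LYP/6-31G(d)//B3LYP-D3(BJ)/def2-SVP in the gas phase. Beside it goes a 16.8 kcal/mol barrier in electronic energy above the reactant at its lowest located minimum at B3LYP/def2-SVP//B3LYP-D3(BJ)/def2-SVP in the gas phase. The notebook then takes an 11.5 kcal/mol barrier in electronic energy above the reactant at its lowest located minimum at M06-2X/def2-TZVP//B3LYP-D3(BJ)/def2-SVP in the gas phase. Its closing entry for the crossing is an 11.1 kcal/mol barrier in electronic energy above the reactant at its lowest located minimum at PBE0-D3(BJ)/def2-TZVP//B3LYP-D3(BJ)/def2-SVP in the gas phase.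

Now the two ends of the step: the reactant with boron on C6, and the product with boron on C7. The calculation finds a reaction energy of 3.6 kcal/mol in electronic energy between the separate, relaxed molecules of the two sides at B3LYP-D3(BJ)/def2-SVP in the gas phase. For the same pair of molecules, the next entry is a reaction energy of 4.7 kcal/mol in electronic energy between the separate, relaxed molecules of the two sides at B3LYP/6-31G(d)//B3LYP-D3(BJ)/def2-SVP in the gas phase. Beside it stands a reaction energy of 4.7 kcal/mol in electronic energy between the separate, relaxed molecules of the two sides at B3LYP/def2-SVP//B3LYP-D3(BJ)/def2-SVP in the gas phase. The notebook also holds a reaction energy of 3.1 kcal/mol in electronic energy between the separate, relaxed molecules of the two sides at M06-2X/def2-TZVP//B3LYP-D3(BJ)/def2-SVP in the gas phase. The list ends with a reaction energy of 3.7 kcal/mol in electronic energy between the separate, relaxed molecules of the two sides at PBE0-D3(BJ)/def2-TZVP//B3LYP-D3(BJ)/def2-SVP in the gas phase.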